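Bonds to make and break in `C[N:1]=[C:3]=Nc1ccc([N+](=O)[O-])cc1.[O:9]=[CH:2][OH:8]>>C[NH:1]/[C:3](=N/c1ccc([N+](=O)[O-])cc1)[O:9][CH:2]=[O:8]`: N1-H8 forms, C3-O9 forms, O8-H8 breaks. H8 starts on O8 of the acid `[O:9]=[CH:2][OH:8]` and ends on N1. O9, the oxygen drawn double to C2, ends up bonded to C3, the central carbon of the two cumulated double bonds. As drawn, N1-C3 drops to a single bond, O9-C2 drops to a single bond, and C2-O8 rises to a double bond. All of this is shared by the six members: N1 carries a methyl group throughout, and the acid partner stays the same.

What varies is the ring on the second nitrogen attached to C3, the one that bears no label. Four members carry a single group para to that nitrogen: 4-nitrophenyl in `CN=C=Nc1ccc([N+](=O)[O-])cc1`, 4-(methoxycarbonyl)phenyl in `CN=C=Nc1ccc(C(=O)OC)cc1`, 4-acetylphenyl in `CN=C=Nc1ccc(C(C)=O)cc1` and 4-methoxyphenyl in `CN=C=Nc1ccc(OC)cc1`. The 4-(methoxycarbonyl)phenyl and 4-acetylphenyl members both hold a carbonyl group in that place. In the 2-methoxyphenyl member, `CN=C=Nc1ccccc1OC`, the methoxy group stands ortho to the nitrogen, on the ring carbon next to the one bonded to it. The pentafluorophenyl member, `CN=C=Nc1c(F)c(F)c(F)c(F)c1F`, has fluorine on all five free ring carbons.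

Open questions: how high is the barrier for each ring, and which other quantity changes along with it from ring to ring?

Convention for everything below: what follows is electronic energy at ωB97M-V/def2-TZVP on geometries from B3LYP-D3(BJ)/def2-SVP in the gas phase, with each barrier counted from the separated molecules, wherever nothing else is named. In rising order of the barrier in electronic energy above the separated molecules at ωB97M-V/def2-TZVP//B3LYP-D3(BJ)/def2-SVP in the gas phase: the 4-methoxyphenyl member, 7.3 kcal/mol, and the 2-methoxyphenyl member, 7.5 kcal/mol, about the same; the 4-(methoxycarbonyl)phenyl member, 8.6 kcal/mol, and the 4-acetylphenyl member, 8.6 kcal/mol, and the pentafluorophenyl member, 8.8 kcal/mol, and the 4-nitrophenyl member, 9.1 kcal/mol, about the same. That leaves a range of 1.8 kcal/mol between the lowest and the highest value of the barrier in electronic energy above the separated molecules at ωB97M-V/def2-TZVP//B3LYP-D3(BJ)/def2-SVP in the gas phase in the series.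

Now the reaction energies. In rising order of the reaction energy in electronic energy between the separate, relaxed molecules of the two sides at ωB97M-V/def2-TZVP//B3LYP-D3(BJ)/def2-SVP in the gas phase: the pentafluorophenyl member, -21.4 kcal/mol; the 4-nitrophenyl member, -19.3 kcal/mol, and the 2-methoxyphenyl member, -18.6 kcal/mol, and the 4-(methoxycarbonyl)phenyl member, -18.6 kcal/mol, and the 4-acetylphenyl member, -18.6 kcal/mol, about the same; the 4-methoxyphenyl member, -17.2 kcal/mol. Does the reaction energy go along with the barrier here? Among the six members, in every pair that differs in both, the lower barrier in electronic energy above the separated molecules at ωB97M-V/def2-TZVP//B3LYP-D3(BJ)/def2-SVP in the gas phase goes with the higher reaction energy between the separate, relaxed molecules of the two sides; in three further pairs the barrier differs though the reaction energy does not.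

Next, the saddle point itself. By bond order is meant the Wiberg bond order in the IAO basis, by charge the IAO charge, at B3LYP-D3(BJ)/def2-SVP. Where on the path does it lie? The transition state is central in all six members.

How far have the three drawn bonds come in each ring? The optimised structures have N1-H8 at 1.24 Å and C3-O9 at 2.01 Å and O8-H8 at 1.24 Å at the transition state of the pentafluorophenyl member, beside N1-H8 at 1.21 Å and C3-O9 at 2.09 Å and O8-H8 at 1.29 Å at the transition state of the 4-nitrophenyl member. With a carbonyl group on the ring, the calculation has N1-H8 at 1.18 Å and C3-O9 at 2.12 Å and O8-H8 at 1.32 Å at the transition state of the 4-(methoxycarbonyl)phenyl member, and N1-H8 at 1.18 Å and C3-O9 at 2.12 Å and O8-H8 at 1.32 Å at the transition state of the 4-acetylphenyl member. With a methoxy group on the ring, the geometries show N1-H8 at 1.15 Å and C3-O9 at 2.15 Å and O8-H8 at 1.38 Å at the transition state of the 4-methoxyphenyl member, and N1-H8 at 1.14 Å and C3-O9 at 2.12 Å and O8-H8 at 1.38 Å at the transition state of the 2-methoxyphenyl member.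

Does the N1-H8 distance at the transition state go along with the barrier? Among the six members, in every pair that differs in both, the lower barrier in electronic energy above the separated molecules at ωB97M-V/def2-TZVP//B3LYP-D3(BJ)/def2-SVP in the gas phase goes with the shorter N1-H8 distance at the transition state; in two further pairs the barrier differs though that distance does not. And the O8-H8 distance at the transition state? Among the six members, in every pair that differs in both, the lower barrier in electronic energy above the separated molecules at ωB97M-V/def2-TZVP//B3LYP-D3(BJ)/def2-SVP in the gas phase goes with the longer O8-H8 distance at the transition state.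

Now to single structures, one at a time. Within one structure, which bond has come further? N1-H8 is further along than C3-O9 at the transition state of the 4-methoxyphenyl member, and at the transition state of the 4-methoxyphenyl member, O8-H8 and N1-H8 are about equally far along. N1-H8 is further along than C3-O9 at the transition state of the 4-nitrophenyl member. O8-H8 and N1-H8 are about equally far along at the transition state of the pentafluorophenyl member.

One charge is left to look at, on the oxygen that attaches to C3. In rising order of the charge on O9 at the transition state: the 4-methoxyphenyl member, -0.53 e, and the 4-(methoxycarbonyl)phenyl member, -0.52 e, and the 4-acetylphenyl member, -0.52 e, and the 2-methoxyphenyl member, -0.51 e, and the 4-nitrophenyl member, -0.51 e, about the same; the pentafluorophenyl member, -0.47 e.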